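`CCC[C:4]([C-:7](C(F)(F)F)[N+:1](C)=[CH2:6])=[O:5]>>CCC[C:4]1=[C:7](C(F)(F)F)[N:1](C)[CH2:6][O:5]1`

`CC(=O)OC[C:4]([C-:7](C(F)(F)F)[N+:1](C)=[CH2:6])=[O:5]>>CC(=O)OC[C:4]1=[C:7](C(F)(F)F)[N:1](C)[CH2:6][O:5]1`

Taken from left to right as drawn, each of the two reactions is a ring closure of an acyl azomethine ylide to a 4-oxazoline.

The propyl member and the acetoxymethyl member share their reacting atoms, N1, C4, O5, C6 and C7, and the way these are linked on each side. On the left-hand side of each stands an open chain. There C7 bears the formal negative charge and N1 the formal positive charge, C6 is a methylene carbon double-bonded to N1, and C4 is a carbonyl carbon double-bonded to O5 and singly bonded to C7. The right-hand side of each is a neutral five-membered ring. Going round it, the ring runs through O5, C4, C7, N1 and C6.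

The right-hand side has one bond that the left-hand side has not: C6-O5, which closes the ring. No bond is lost outright. N1-C6 drops to a single bond, C4-O5 drops to a single bond, and C7-C4 rises to a double bond, while the formal charges on N1 and C7 are gone.

The one group that is changed is the substituent on C4: a propyl group in the propyl member, an acetoxymethyl group in the acetoxymethyl member. On the left-hand side it stands on the carbonyl carbon C4, and on the right-hand side on the ring carbon C4, double-bonded to C7. On each side it sits directly on an atom whose bonds change, attached through a methylene carbon in both members. The ester function of the acetoxymethyl group stands further off, beyond that methylene carbon.

Neither the kind of energy nor the level changes: each number is an electronic reaction energy at B3LYP-D3(BJ)/def2-SVP; right-hand side less left-hand side, taken between the reactant and the product, each at its lowest located minimum: that is either member's reaction energy; the structures of reactants and products were optimised once, in the gas phase, and both media use them; which member has the lower, that is the more negative, reaction energy is said only for differences above 1.0 kcal/mol.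

In the gas phase the reaction energy of the propyl member is -11.6 kcal/mol and that of the acetoxymethyl member -8.6 kcal/mol, so that the propyl member lies 3.0 kcal/mol lower.

For the reaction energy in a conductor-like polarizable continuum model of toluene the calculation returns -9.4 kcal/mol for the propyl member and -6.8 kcal/mol for the acetoxymethyl member: a difference of 2.6 kcal/mol, and the propyl member lies lower.

The difference, the acetoxymethyl member's reaction energy less the propyl member's, is what a formal exchange would cost or give: the acetoxymethyl member's reaction forwards together with the propyl member's backwards.

Putting the conductor-like model of toluene in place of the gas phase shifts the propyl member's reaction energy by +2.2 kcal/mol and the acetoxymethyl member's by +1.8 kcal/mol; with its sign, the difference is +3.0 kcal/mol before and +2.6 kcal/mol after the change, 0.4 kcal/mol apart.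

From 33 reactions of this class 30 pairs were formed and counted: signs aside, the median is 2.2 kcal/mol for a reaction energy's shift and 0.3 kcal/mol for a difference's change, and 0.4 kcal/mol bounds the change in eight pairs out of ten; a lower member is named in the gas phase in 23 pairs; in the conductor-like model of toluene that member stays lower in 22, gives way in none, and the call is too close in 1; this pair was itself counted for the class.

For a pair of the class that was not counted, no correction is applied: the difference in the gas phase is taken over in the conductor-like model of toluene, and eight times out of ten that misses by 0.4 kcal/mol or less; the ranking is kept in 22 of 23 ranked pairs; one reaction energy alone shifts by 2.2 kcal/mol in the median, at least double the 0.3 kcal/mol of a difference; the counts compare one setting with the other and give no verdict on the continuum model.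

Held against that rule, this pair's difference changes by 0.4 kcal/mol, within the rule's 0.4 kcal/mol; in the gas phase as in the conductor-like model of toluene, the lower reaction energy belongs to the propyl member.

How often such an estimate holds was counted on some computed cases of the class; for further cases it may hold less often.

With the geometries unchanged, a better level, ωB97M-V/def2-TZVP, gives gas-phase reaction energies of -17.5 kcal/mol for the propyl member and -15.6 kcal/mol for the acetoxymethyl member.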